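What happens, bond by bond, in the step `C/[CH:5]=[CH:4]/[N-:9][N+:7]#[C:2]C1CC1>>C[C@@H:5]1[CH:4]=[N:9][N:7]=[C:2]1C1CC1`, and how high is its barrier?

The one bond that has to form is C2-C5, and the drawing shows no bond that breaks outright. The drawn orders shift along the chain: C2-N7 goes from a triple to a double bond, C4-C5 drops to a single bond, and N9-C4 rises to a double bond. In the reactant N9 carries the negative formal charge and N7 the positive one. C5 bears the methyl group and C2 the cyclopropyl group. The product `C[C@@H]1C=NN=C1C1CC1` holds a five-membered ring.

As drawn, from left to right, this step is a 1,5-electrocyclisation of an N-vinyl nitrile imine.

In what comes, the bond orders are of Wiberg's kind, in the IAO basis and the charges are IAO charges, at B3LYP-D3(BJ)/def2-SVP. How long is the new bond at the saddle point, and how far has it come? The optimised structure has C2-C5 measuring 2.42 Å at the transition state, with C2-C5 measuring 1.51 Å at the product end of the path. The calculation finds a C2-C5 bond order of 0.31 at the transition state, and C2-C5 has made 25% of its change in bond order. What of the bonds around the ring? The same structure shows an N9-C4 bond order of 1.36, a C2-N7 bond order of 1.97 and a C4-C5 bond order of 1.53. The bond between the two nitrogens, drawn single on both sides, stands at an N9-N7 bond order of 1.34.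

Does charge gather on either of the two carbons that join? The calculation places -0.02 e on C2 at the reactant end of the path, then 0.04 e on C2 at the transition state. The partner atom of the new bond carries -0.19 e on C5 at the reactant end of the path, then -0.19 e on C5 at the transition state.

Where between reactant and product does the saddle point lie? The saddle point is early, and along the path the bonds change in one stage.

How high is the climb, and where does the step end? Here the level is ωB97M-V/def2-TZVP//B3LYP-D3(BJ)/def2-SVP in the gas phase, energies are told in free energy (harmonic, 1 M) and a barrier is measured from the minimum at the reactant end of the path, save where something else is named. The calculation arrives at a barrier of 13.2 kcal/mol at ωB97M-V/def2-TZVP//B3LYP-D3(BJ)/def2-SVP in the gas phase, in free energy (harmonic, 1 M), above the minimum at the reactant end of the path. Next comes a reaction energy of -45.6 kcal/mol at ωB97M-V/def2-TZVP//B3LYP-D3(BJ)/def2-SVP in the gas phase, in free energy (harmonic, 1 M), between the minima at the two ends of the path.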